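`C[B:6](C)[CH2:5][C:9](CC#N)=[O:8]`

Start with two bonds, B6-O8 and B6-C5, one to be made and one to be broken, and look for both in the reaction: `C[B:6](C)[CH2:5][C:9](CC#N)=[O:8]>>C[B:6](C)[O:8][C:9](CC#N)=[CH2:5]`. As drawn, from left to right, this step is a 1,3-shift of boron from carbon to oxygen in an alpha-boryl ketone.

What are you looking at on the left? The reactant is a neutral open-chain molecule with one boron atom, B6. Count what B6 carries: two methyl groups and the methylene carbon C5, three bonds to carbon and nothing else. Where does C5 lead? It bears two hydrogens, the boron B6 and the carbonyl carbon C9. C9 in turn holds three partners: C5, the carbonyl oxygen O8, and a second methylene carbon that carries the cyano group. O8 has its double bond to C9 and no other neighbour. Now trace the path: B6, C5, C9, O8, four atoms in a row, with boron at one end and oxygen at the other.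

Which bonds change along that row? All three of its links change, and one new link joins its ends. B6-O8 forms and B6-C5 breaks. C5-C9 rises to a double bond, and C9-O8 drops to a single bond. What is new in the product, then? Oxygen O8 now bears boron, B6 keeps its two methyl groups, and C5 is a terminal methylene double-bonded to C9, which still holds O8 and the methylene with the cyano group. The cyano group and the two methyl groups take no part in the bond changes as drawn. Neither side has a ring.

On geometries from B3LYP-D3(BJ)/def2-SVP throughout: electronic energies in the gas phase, with barriers from the reactant at its lowest located minimum. From B3LYP-D3(BJ)/def2-SVP to B3LYP-D3(BJ)/def2-TZVP this step's barrier goes from 14.9 kcal/mol to 16.6 kcal/mol: by +1.7 kcal/mol. In its class, 64 steps computed alike, the same change comes to +1.4 kcal/mol in the median and to between +0.7 kcal/mol and +1.7 kcal/mol in eight of ten: this step lies at the upper edge of that span. A next step of this class computed alike: its barrier at B3LYP-D3(BJ)/def2-SVP plus the class's median, give or take 0.7 kcal/mol, is what to expect at B3LYP-D3(BJ)/def2-TZVP: it held in eight of ten or more of these steps. For this step too the sum came within the allowance: 16.3 kcal/mol, 0.3 kcal/mol from its barrier at B3LYP-D3(BJ)/def2-TZVP; taken as it is, the barrier at B3LYP-D3(BJ)/def2-SVP misses that at B3LYP-D3(BJ)/def2-TZVP by 1.7 kcal/mol; this step is one of the 64 steps counted.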